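Bonds to make and break in `C[C:9](=[O:1])[O:8][CH2:5][CH2:7]C1CCC1>>C[C:9]([OH:1])=[O:8].C1CC([CH:7]=[CH2:5])C1`: H7-O1 forms, H7-C7 breaks and C5-O8 breaks. The step drawn here, read from left to right, is an ester pyrolysis (syn elimination of an acid from a carboxylic or carbonic ester).

The reactant `C[C:9](=[O:1])[O:8][CH2:5][CH2:7]C1CCC1` is an acetate ester. C9 is its carbonyl carbon: it carries a methyl group, the doubly bonded O1 and the singly bonded O8. O8 links C9 to the alkyl part, a chain of two carbons, C5 and C7. C5 is a methylene carbon with O8 on one side and C7 on the other. C7 is the carbon next to it: it carries two hydrogens, H7 being one of them, plus a cyclobutyl group. That ring has four carbons and is joined to C7 through a ring carbon bearing one hydrogen; the other three ring carbons are methylene groups.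

One neutral molecule goes in and two neutral molecules come out. H7 leaves C7 and ends on O1, the carbonyl oxygen of the ester. C5-O8 breaks, which cuts the alkyl part off the acyl part. Three bonds change order: C7-C5 rises to a double bond, O8-C9 rises to a double bond and C9-O1 drops to a single bond. So the two oxygens swap roles. In the ester, O1 is the doubly bonded oxygen and O8 the bridge; in the acid `C[C:9](=[O:8])[OH:1]`, which is acetic acid, O1 is the hydroxyl oxygen holding the former H7 and O8 is the carbonyl oxygen. The other product `[CH2:5]=[CH:7]C1CCC1` is vinylcyclobutane: C7 now bears the ring, one hydrogen and the double bond to C5, and C5 is the methylene end. The cyclobutyl group stays on C7 as drawn, and the methyl group stays on C9.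

At the saddle point the reacting atoms form a ring of six atoms: H7, O1, C9, O8, C5 and C7. Its six sides are the six bonds that change.

How far a bond has come means the share that it has made of its change in Wiberg bond order between the path's two ends; energies are electronic, at B3LYP-D3(BJ)/def2-SVP, in the gas phase, counted from the minimum at the reactant end of the path. 48.6 kcal/mol is the barrier, +11.3 kcal/mol the reaction energy. The saddle point has H7-O1 at 1.31 Å (bond order 0.36), H7-C7 at 1.32 Å (bond order 0.46) and C5-O8 at 1.98 Å (bond order 0.38). On the mean the three forming and breaking bonds have come 52% of their way at the saddle point; the 208 steps of its class computed alike show a median of 53%, eight of ten between 50% and 55%: this step lies inside that span. Of these steps the half with a reaction energy of +8.8 kcal/mol or under has its saddle points at a median of 52%, the other half at 53%: within a point of each other: in this class the two halves do not part; this step is of the more uphill half. Three classes, computed alike and ordered by their median reaction energies, each with that median and, behind it, the median of how far the bonds have come at its saddle points: a 1,3-dipolar cycloaddition of an azomethine ylide to an alkene, 259 steps: -43.0 kcal/mol, 27%; a Wolff rearrangement, 103 steps: -23.2 kcal/mol, 40%; this step's class, 208 steps: +8.8 kcal/mol, 53%. Eight of ten or more of the steps of this step's class keep within 3 points of its median; allow for as much on a next step of the class. At the more reliable ωB97M-V/def2-TZVP the median reaction energy for the 1,3-dipolar cycloaddition of an azomethine ylide to an alkene would be about -52 kcal/mol in place of -43.0 kcal/mol. At ωB97M-V/def2-TZVP the median reaction energy for the Wolff rearrangement would be about -33 kcal/mol in place of -23.2 kcal/mol.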